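Let us begin with the ring of atoms in which the bonds change. To find it, read the step as drawn: `N#C[C:9]#[N+:8][O-:1].CN(Cc1ccccc1)[C:6]#[N:4]>>CN(Cc1ccccc1)[c:6]1[o:1][n:8][c:9](C#N)[n:4]1`. At the saddle point, O1, N8, C9, N4 and C6 are the reacting atoms, and they form a ring of five. O1, N8 and C9 come from `N#C[C:9]#[N+:8][O-:1]`, and C9 carries a cyano group. C6 and N4 come from `CN([C:6]#[N:4])Cc1ccccc1`, and C6 carries a nitrogen with a methyl and a benzyl group. Which bonds must form? C9-N4 forms and O1-C6 forms, and these two new bonds close the ring of `CN(Cc1ccccc1)c1nc(C#N)no1`.

The step drawn here, read from left to right, is a 1,3-dipolar cycloaddition of a nitrile oxide to a cyano group.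

The saddle point and the minima on both sides were optimised at B3LYP-D3(BJ)/def2-SVP, and every other level here is a single point on those geometries. How high is the barrier? And how far does the number differ from level to level? Here the level is B3LYP-D3(BJ)/def2-SVP in the gas phase, energies are told in electronic energy and a barrier is measured from the separated molecules, save where something else is named. On that basis the calculation finds a barrier that comes to 9.7 kcal/mol above the separated molecules, in electronic energy at B3LYP-D3(BJ)/def2-SVP in the gas phase.

What does the first single point give? You read a barrier that comes to 13.0 kcal/mol above the separated molecules, in electronic energy at B3LYP/6-31G(d)//B3LYP-D3(BJ)/def2-SVP in the gas phase. The same functional on a second basis set has a barrier that comes to 14.1 kcal/mol above the separated molecules, in electronic energy at B3LYP/def2-SVP//B3LYP-D3(BJ)/def2-SVP in the gas phase. Now take three other functionals on one common basis set. The first of them has a barrier that comes to 15.9 kcal/mol above the separated molecules, in electronic energy at M06-2X/def2-TZVP//B3LYP-D3(BJ)/def2-SVP in the gas phase. The second has a barrier that comes to 12.9 kcal/mol above the separated molecules, in electronic energy at ωB97M-V/def2-TZVP//B3LYP-D3(BJ)/def2-SVP in the gas phase. The third has a barrier that comes to 15.3 kcal/mol above the separated molecules, in electronic energy at ωB97X-D/def2-TZVP//B3LYP-D3(BJ)/def2-SVP in the gas phase.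

Now the other end of the path, the product. The geometry's own level has a reaction energy that comes to -61.9 kcal/mol between the separate, relaxed molecules of the two sides, in electronic energy at B3LYP-D3(BJ)/def2-SVP in the gas phase. The two single points with the shared functional have a reaction energy that comes to -59.8 kcal/mol between the separate, relaxed molecules of the two sides, in electronic energy at B3LYP/6-31G(d)//B3LYP-D3(BJ)/def2-SVP in the gas phase and a reaction energy that comes to -57.4 kcal/mol between the separate, relaxed molecules of the two sides, in electronic energy at B3LYP/def2-SVP//B3LYP-D3(BJ)/def2-SVP in the gas phase. On the common basis set, you find a reaction energy that comes to -65.1 kcal/mol between the separate, relaxed molecules of the two sides, in electronic energy at M06-2X/def2-TZVP//B3LYP-D3(BJ)/def2-SVP in the gas phase. The remaining two show a reaction energy that comes to -69.9 kcal/mol between the separate, relaxed molecules of the two sides, in electronic energy at ωB97M-V/def2-TZVP//B3LYP-D3(BJ)/def2-SVP in the gas phase and a reaction energy that comes to -65.2 kcal/mol between the separate, relaxed molecules of the two sides, in electronic energy at ωB97X-D/def2-TZVP//B3LYP-D3(BJ)/def2-SVP in the gas phase.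

Back to the barrier, and set each single point beside the geometry's own level. Take the same order as before. From B3LYP-D3(BJ)/def2-SVP to B3LYP/6-31G(d)//B3LYP-D3(BJ)/def2-SVP the barrier, counted from the separated molecules, rises by 3.3 kcal/mol; both barriers are in electronic energy in the gas phase. What does the dispersion term do on this saddle point? At B3LYP-D3(BJ)/def2-SVP, in electronic energy, the D3(BJ) dispersion term lowers the barrier, counted from the separated molecules, by 4.4 kcal/mol. Now the three functionals on the common basis set, one by one. For the first, from B3LYP-D3(BJ)/def2-SVP to M06-2X/def2-TZVP//B3LYP-D3(BJ)/def2-SVP the barrier, counted from the separated molecules, rises by 6.2 kcal/mol; both barriers are in electronic energy in the gas phase. For the second, from B3LYP-D3(BJ)/def2-SVP to ωB97M-V/def2-TZVP//B3LYP-D3(BJ)/def2-SVP the barrier, counted from the separated molecules, rises by 3.2 kcal/mol; both barriers are in electronic energy in the gas phase. For the third, from B3LYP-D3(BJ)/def2-SVP to ωB97X-D/def2-TZVP//B3LYP-D3(BJ)/def2-SVP the barrier, counted from the separated molecules, rises by 5.6 kcal/mol; both barriers are in electronic energy in the gas phase.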